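We start from what sits on the reacting atoms in `[CH2:2]=[N+:4]=[N-:3].C[C:9]#[C:8]c1ccccn1>>C[C:9]1=[C:8](c2ccccn2)[N:3]=[N:4][CH2:2]1`. C2 is a methylene end, bonded to the central nitrogen N4, and N3 is the terminal nitrogen of that chain. On the other molecule, C9 of the triple bond carries a methyl group, and C8 carries a pyridine ring, joined through the ring carbon next to the ring nitrogen. Two bonds form, C2-C9 and N3-C8, and they close a five-membered ring. In the product, C2-N4 drops to a single bond and C9-C8 drops to a double bond.

The step drawn here, read from left to right, is a 1,3-dipolar cycloaddition of a diazo compound to an alkyne.

The forecaster thought that the carbon end of the dipole would be nucleophilic and the terminal nitrogen electrophilic. The forecaster reasoned that the pyridine ring would polarize the triple bond and make C9 the electron-poor carbon. The forecaster assumed that mild donation from the methyl group would work against that polarization, which is probably mistaken, as a methyl on C9 pushes pi density toward C8 and so adds to the polarization. It reasoned that an internal alkyne should be a somewhat sluggish partner. It judged that the barrier should lie below that of unactivated internal alkynes and above that of strongly activated partners. The forecaster reasoned that two pi bonds would give way to two sigma bonds. It thought that the high energy of the dipole would make the step strongly exothermic.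

Now we need energies, so let us agree on the setting, unless another is named: electronic energy, ωB97M-V/def2-TZVP//B3LYP-D3(BJ)/def2-SVP, the gas phase, with a barrier measured from the separated molecules. For the climb to the saddle point, the calculation gives a 17.9 kcal/mol barrier in electronic energy above the separated molecules at ωB97M-V/def2-TZVP//B3LYP-D3(BJ)/def2-SVP in the gas phase. The blind forecast of 19.0 kcal/mol for the barrier in electronic energy above the separated molecules at ωB97M-V/def2-TZVP//B3LYP-D3(BJ)/def2-SVP in the gas phase turned out 1.1 kcal/mol too high, which counts as a hit.

That is the bare electronic energy, and we can now walk through the other kinds, one at a time. Next on the board stands a 19.4 kcal/mol barrier in electronic energy with zero-point energy above the separated molecules at ωB97M-V/def2-TZVP//B3LYP-D3(BJ)/def2-SVP in the gas phase. The enthalpy of activation is the heat that must go in to carry the reactants to the saddle point at constant pressure. For this step we write an 18.7 kcal/mol barrier in enthalpy above the separated molecules at ωB97M-V/def2-TZVP//B3LYP-D3(BJ)/def2-SVP in the gas phase. Free energy comes after that, and we note a 31.0 kcal/mol barrier in free energy (harmonic, 1 atm) above the separated molecules at ωB97M-V/def2-TZVP//B3LYP-D3(BJ)/def2-SVP in the gas phase. With the low modes after Grimme, we have a 31.3 kcal/mol barrier in free energy (low modes after Grimme, 1 atm) above the separated molecules at ωB97M-V/def2-TZVP//B3LYP-D3(BJ)/def2-SVP in the gas phase. Moving to the other standard state, we arrive at a 29.1 kcal/mol barrier in free energy (harmonic, 1 M) above the separated molecules at ωB97M-V/def2-TZVP//B3LYP-D3(BJ)/def2-SVP in the gas phase. The Grimme treatment of the low modes there gives a 29.4 kcal/mol barrier in free energy (low modes after Grimme, 1 M) above the separated molecules at ωB97M-V/def2-TZVP//B3LYP-D3(BJ)/def2-SVP in the gas phase.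

From where do we count? A second count brings a 22.2 kcal/mol barrier in electronic energy above the complex of the two partners at ωB97M-V/def2-TZVP//B3LYP-D3(BJ)/def2-SVP in the gas phase. Staying with the complex as our zero, we also write a 27.6 kcal/mol barrier in free energy (harmonic, 1 atm) above the complex of the two partners at ωB97M-V/def2-TZVP//B3LYP-D3(BJ)/def2-SVP in the gas phase.

Where does the step lead? We end on the product side of the board.

We find a reaction energy of -54.8 kcal/mol in electronic energy between the minima at the two ends of the path at ωB97M-V/def2-TZVP//B3LYP-D3(BJ)/def2-SVP in the gas phase. We also note a reaction energy of -51.9 kcal/mol in electronic energy between the minima at the two ends of the path at B3LYP-D3(BJ)/def2-SVP in the gas phase. The separate molecules give a reaction energy of -59.0 kcal/mol in electronic energy between the separate, relaxed molecules of the two sides at ωB97M-V/def2-TZVP//B3LYP-D3(BJ)/def2-SVP in the gas phase. The blind forecast of -47.0 kcal/mol for the reaction energy in electronic energy between the separate, relaxed molecules of the two sides at ωB97M-V/def2-TZVP//B3LYP-D3(BJ)/def2-SVP in the gas phase turned out 12.0 kcal/mol too high.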